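`C/[CH:3]=[C:9](/C)[C:5](N)=[CH2:8]`

The bonds at stake are C3-C8, which has to be made, and C5-C8, C5-C9 and C9-C3, whose orders have to change, in the reaction `C/[CH:3]=[C:9](/C)[C:5](N)=[CH2:8]>>C[CH:3]1[CH2:8][C:5](N)=[C:9]1C`. A carbon-carbon bond forms, a carbon-carbon single bond becomes a double bond and two carbon-carbon double bonds become single bonds: this step and the other members of its class, steps that start from one molecule, taken from a public data set and computed anew, share this pattern of bonds. Of a structure only the changing bonds, and which of them have an atom in common, decide on membership; 10 non-hydrogen atoms is the largest member's size. The reactant is an open-chain diene with four carbons in a row, C8, C5, C9 and C3, its double bonds C5-C8 and C9-C3 joined through the single bond C5-C9. C8 is a methylene end carrying two hydrogens. C5 bears an amino group, C9 a methyl group, and C3 a hydrogen and a methyl group. Across C9-C3, the methyl group on C3 stands cis to C5 as drawn. One molecule reacts with itself: the two ends of the diene, C3 and C8, are joined. C3-C8 forms, C5-C8 drops to a single bond, C9-C3 drops to a single bond, and C5-C9 rises to a double bond. At the saddle point the reacting atoms C3, C8, C5 and C9 form a ring of four atoms. The product is a cyclobutene, a ring of four carbons closed by the new bond, whose one double bond carries the amino group at C5 and the methyl group at C9; C3 is now a saturated ring carbon bearing its hydrogen and methyl group, and C8 a ring methylene. The two barriers told here count from the minimum at the reactant end of the path; in this class one molecule passes through the saddle point; all at B3LYP-D3(BJ)/def2-SVP in the gas phase, the geometries and harmonic frequencies too. The energy that vibrations keep at absolute zero, the zero-point energy, differs between starting point and saddle point: that difference is added to the electronic barrier. In electronic energy the barrier is 43.3 kcal/mol, with zero-point energy 42.1 kcal/mol: this step's correction comes to -1.2 kcal/mol. Over 344 counted steps of the class: a median correction of -1.3 kcal/mol, -1.8 kcal/mol to -0.8 kcal/mol for four in five; this step's correction lies inside that range. Taking 1.3 kcal/mol off the electronic barrier of each of these steps gave the one with zero-point energy to within 0.5 kcal/mol in at least four cases in five: the margin to keep. 43.3 kcal/mol less 1.3 kcal/mol leaves 42.0 kcal/mol; computed: 42.1 kcal/mol; the gap, 0.1 kcal/mol, lies inside the margin.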